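`FC(F)(F)[C@@H:9]1[CH:5]=[CH:6][O:7]1`

A: Start with the ring as drawn. C9 carries the trifluoromethyl group and one hydrogen, and it is bonded to C5 and to the ring oxygen O7. C5 and C6 are joined by a double bond, and C6 closes the ring through its bond to O7, so the ring has four atoms.
B: And what does the step turn that ring into?
A: The step runs `FC(F)(F)[C@@H:9]1[CH:5]=[CH:6][O:7]1>>FC(F)(F)/[CH:9]=[CH:5]\[CH:6]=[O:7]`. The step drawn here, read from left to right, is a four-electron ring opening of a 2H-oxete.
B: Which bonds change, going by the drawings?
A: O7-C9 breaks. O7-C6 rises to a double bond, C5-C9 rises to a double bond, and C6-C5 drops to a single bond. The trifluoromethyl group stays on C9, and O7 stays on C6 as the carbonyl oxygen.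
B: Where do the energies come from?
A: The saddle point and the minima on both sides were optimised at B3LYP-D3(BJ)/def2-SVP in the gas phase. Every other level here is a single point on those geometries.
B: Then two questions. How high is the barrier at that level, and what is the reaction energy? And how far do those two numbers differ from level to level?
A: The level is B3LYP-D3(BJ)/def2-SVP in the gas phase and the energies are given in electronic energy, unless something else is named; a barrier is counted from the reactant at its lowest located minimum. For this step, the calculation gives a 29.9 kcal/mol barrier in electronic energy above the reactant at its lowest located minimum at B3LYP-D3(BJ)/def2-SVP in the gas phase. Next comes a -24.7 kcal/mol reaction energy in electronic energy between the separate, relaxed molecules of the two sides at B3LYP-D3(BJ)/def2-SVP in the gas phase.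
B: What comes out with the other basis set, B3LYP-D3(BJ)/6-31G(d)?
A: It comes to a 28.9 kcal/mol barrier in electronic energy above the reactant at its lowest located minimum at B3LYP-D3(BJ)/6-31G(d)//B3LYP-D3(BJ)/def2-SVP in the gas phase. Beside that stands a -25.2 kcal/mol reaction energy in electronic energy between the separate, relaxed molecules of the two sides at B3LYP-D3(BJ)/6-31G(d)//B3LYP-D3(BJ)/def2-SVP in the gas phase. Going from B3LYP-D3(BJ)/def2-SVP to B3LYP-D3(BJ)/6-31G(d)//B3LYP-D3(BJ)/def2-SVP, in electronic energy in the gas phase, moves the barrier, counted from the reactant at its lowest located minimum, by 1.0 kcal/mol, which counts as about the same.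
B: And at PBE0-D3(BJ)/def2-SVP?
A: On the same geometries, the step has a 33.8 kcal/mol barrier in electronic energy above the reactant at its lowest located minimum at PBE0-D3(BJ)/def2-SVP//B3LYP-D3(BJ)/def2-SVP in the gas phase. For the two sides of the step there is a -19.5 kcal/mol reaction energy in electronic energy between the separate, relaxed molecules of the two sides at PBE0-D3(BJ)/def2-SVP//B3LYP-D3(BJ)/def2-SVP in the gas phase. Going from B3LYP-D3(BJ)/def2-SVP to PBE0-D3(BJ)/def2-SVP//B3LYP-D3(BJ)/def2-SVP, in electronic energy in the gas phase, raises the barrier, counted from the reactant at its lowest located minimum, by 3.9 kcal/mol.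
B: And ωB97X-D/def2-SVP?
A: Here the step has a 34.8 kcal/mol barrier in electronic energy above the reactant at its lowest located minimum at ωB97X-D/def2-SVP//B3LYP-D3(BJ)/def2-SVP in the gas phase. Beside that stands a -20.7 kcal/mol reaction energy in electronic energy between the separate, relaxed molecules of the two sides at ωB97X-D/def2-SVP//B3LYP-D3(BJ)/def2-SVP in the gas phase. Going from B3LYP-D3(BJ)/def2-SVP to ωB97X-D/def2-SVP//B3LYP-D3(BJ)/def2-SVP, in electronic energy in the gas phase, raises the barrier, counted from the reactant at its lowest located minimum, by 4.9 kcal/mol.
B: What comes out at M06-2X/6-311+G(d,p)?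
A: On those geometries, the step has a 35.7 kcal/mol barrier in electronic energy above the reactant at its lowest located minimum at M06-2X/6-311+G(d,p)//B3LYP-D3(BJ)/def2-SVP in the gas phase. With it goes a -21.2 kcal/mol reaction energy in electronic energy between the separate, relaxed molecules of the two sides at M06-2X/6-311+G(d,p)//B3LYP-D3(BJ)/def2-SVP in the gas phase. Going from B3LYP-D3(BJ)/def2-SVP to M06-2X/6-311+G(d,p)//B3LYP-D3(BJ)/def2-SVP, in electronic energy in the gas phase, raises the barrier, counted from the reactant at its lowest located minimum, by 5.7 kcal/mol.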